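`[NH:6]=[NH:5].CCC[CH:3]=[O:2]`

A propyl chain sits on C3, right next to O2, in `CCC[CH:3]=[O:2]`. C3 also carries one hydrogen, and O2 is double-bonded to C3. Only hydrogens sit on the two nitrogens of `[NH:6]=[NH:5]`: H5 on N5 and H6 on N6. N5 and N6 are joined by a double bond. The right side shows `CCC[CH2:3][OH:2]` and `[N:6]#[N:5]`. C3 now holds the former H6, and O2 now holds the former H5. The two nitrogens stand alone, joined by a triple bond. I count. Two bonds form: H6-C3 and H5-O2. Two bonds break: H6-N6 and N5-H5. C3-O2 drops to a single bond. N6-N5 ends as a triple bond.

As drawn, from left to right, this step is a transfer of two hydrogens from cis-diimide to a carbonyl group.

Now the forecaster's reading of these structures. The forecaster expected both transfers to pass through a single transition state with no intermediate. It reasoned that H5 would move to O2 as a protic hydrogen. It reasoned that the oxygen lone pair would engage H5 long before the carbon end was ready. The forecaster expected H6 to be hydridic and to travel farther, because C3 would have to pyramidalize. The forecaster concluded that N5-H5 would change before H6-C3. It reasoned that forming dinitrogen should make the step strongly exothermic. That pull should place the transition state early. The forecaster reasoned that the gain from dinitrogen would partly pay for the two broken nitrogen-hydrogen bonds, and it judged the barrier from that balance.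

Now the calculation. Energies are given in electronic energy at B3LYP-D3(BJ)/def2-SVP in the gas phase, unless something else is named, and a barrier is counted from the complex of the two partners. Charges are IAO charges and bond orders are Wiberg bond orders in the IAO basis.

I watch the four bonds around H6 and H5. At 3% of the stretch of the path in which the bonds change the electronic energy at B3LYP-D3(BJ)/def2-SVP in the gas phase is 0.5 kcal/mol above the complex of the two partners, with H6-C3 at 1.86 Å (bond order 0.09), H5-O2 at 1.65 Å (0.12), H6-N6 at 1.08 Å (0.82), N5-H5 at 1.07 Å (0.78).

Where does the transition state lie? The transition state lies at 29% of the stretch of the path in which the bonds change. How do the four bonds stand there? At the transition state, H6-C3, H5-O2, H6-N6 and N5-H5 are about equally far along.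

How high is that point? The climb there is a barrier of 1.7 kcal/mol in electronic energy above the complex of the two partners at B3LYP-D3(BJ)/def2-SVP in the gas phase. Beside it stands a barrier of 6.7 kcal/mol in electronic energy above the complex of the two partners at ωB97M-V/def2-TZVP//B3LYP-D3(BJ)/def2-SVP in the gas phase. On that height, the blind forecast of 22.0 kcal/mol for the barrier in electronic energy above the complex of the two partners at B3LYP-D3(BJ)/def2-SVP in the gas phase lies 20.3 kcal/mol over the calculated value. The blind forecast that the transition state would be early holds: judged by how far the bond changes have come, the transition state is early.

Do the two new bonds change together, or one after the other? Along the path H5-O2 and H6-C3 change together. And the two old ones? Along the path N5-H5 and H6-N6 change together. The blind forecast that N5-H5 would change before H6-C3 along the path stays open: the calculation does not settle it. For the shape of the path, the forecast that the path would run in one stage holds: along the path the bonds change in one stage.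

I go back to H6 and H5 on the other side of the transition state. At 50% of the stretch of the path in which the bonds change the electronic energy at B3LYP-D3(BJ)/def2-SVP in the gas phase is 17.5 kcal/mol below the complex of the two partners, with H6-C3 at 1.28 Å (bond order 0.64), H5-O2 at 1.08 Å (0.63), H6-N6 at 1.44 Å (0.27), N5-H5 at 1.42 Å (0.26).

The point at 50% of that stretch is not the path's end: its energy stands 41.8 kcal/mol above the minimum at the product end of the path. The calculation gives a reaction energy of -59.3 kcal/mol in electronic energy between the minima at the two ends of the path at B3LYP-D3(BJ)/def2-SVP in the gas phase. For steps of this kind the more reliable ωB97M-V/def2-TZVP puts the reaction energy about 9 kcal/mol lower than B3LYP-D3(BJ)/def2-SVP does, which would make it about -68 kcal/mol for this step.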